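`[BH3-:6][NH3+:4].C[C:2](C)=[N:5]c1cc(F)cc(F)c1`

Two methyl groups sit on C2 and a phenyl ring carrying two fluorines sits on N5, while B6 and N4 carry only hydrogens beyond each other, in the step `[BH3-:6][NH3+:4].C[C:2](C)=[N:5]c1cc(F)cc(F)c1>>[BH2:6][NH2:4].C[CH:2](C)[NH:5]c1cc(F)cc(F)c1`.

The step drawn here, read from left to right, is a transfer of two hydrogens from an amine borane to an imine.

What are the two molecules on the left? The amine borane `[BH3-:6][NH3+:4]` has B6 joined to N4, with three hydrogens on each atom: H6 is one of those on B6, and H4 is one of those on N4. B6 bears the formal negative charge and N4 the formal positive one. The imine `C[C:2](C)=[N:5]c1cc(F)cc(F)c1` has a double bond between C2 and N5, and its two fluorines stand meta to N5 on the ring.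

What stands on the right? In `[BH2:6][NH2:4]`, B6 and N4 each hold two hydrogens and neither bears a formal charge. The amine `C[CH:2](C)[NH:5]c1cc(F)cc(F)c1` has the former H6 on C2 and the former H4 on N5.

Which bonds differ between the two sides? H6 passes from B6 to C2: H6-C2 is a new bond and B6-H6 is lost. H4 passes from N4 to N5: H4-N5 is a new bond and H4-N4 is lost. C2-N5 drops to a single bond.

By reaction energy is meant the difference between the separate, relaxed molecules of the two sides; the geometries come from B3LYP-D3(BJ)/def2-SVP and stay the same at both levels; electronic energies in the gas phase are used throughout.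

This step's reaction energy is -30.8 kcal/mol at M06-2X/def2-TZVP and -29.2 kcal/mol at ωB97M-V/def2-TZVP: the reaction energy shifts by +1.6 kcal/mol.

For this class (127 counted steps), shifts run from +0.8 kcal/mol to +1.6 kcal/mol in eight cases of ten, with a median of +1.2 kcal/mol; this step, one of those counted, lies at the upper end of that span.

For a further step of this class, its reaction energy at M06-2X/def2-TZVP plus 1.2 kcal/mol stands for the one at ωB97M-V/def2-TZVP, allowing 0.4 kcal/mol (how far that span reaches from its median); the margin is on the shift between the two levels alone, not on how accurate either level is.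

This step by the rule: -30.8 kcal/mol plus 1.2 kcal/mol comes to -29.6 kcal/mol; the value computed at ωB97M-V/def2-TZVP is -29.2 kcal/mol; the two values lie 0.4 kcal/mol apart, inside the margin.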